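`C[N:4]1[C:8](=[O:2])[C:9](=O)[C:7](Cl)=[C:3]1c1c(F)c(F)c(F)c(F)c1F>>C/[N:4]=[C:3](\c1c(F)c(F)c(F)c(F)c1F)[C:7](Cl)=[C:9]=O.[C-:8]#[O+:2]`

`C[N:4]1[C:8](=[O:2])[C:9](=O)[C:7](Cl)=[C:3]1c1ccncc1>>C/[N:4]=[C:3](\c1ccncc1)[C:7](Cl)=[C:9]=O.[C-:8]#[O+:2]`

Each of the two reactions drawn here, read from left to right, is a loss of carbon monoxide from a pyrrole-2,3-dione to an imidoylketene.

The single change between the two structures is the group on C3: the pentafluorophenyl member carries a pentafluorophenyl group there, the 4-pyridyl member a 4-pyridyl group. The pentafluorophenyl group is a six-membered carbon ring with fluorine on each of its five free positions. The 4-pyridyl group is a six-membered ring with one nitrogen, attached through the carbon opposite that nitrogen. Everything else in the two drawings is identical. Each starting molecule is a five-membered ring of one nitrogen and four carbons. Going round it in both members: N4 bears a methyl group and is bonded to C8, a carbonyl carbon with its oxygen O2; C8 is bonded to C9, also a carbonyl carbon; C9 is bonded to C7, which bears chlorine; C7 is double-bonded to C3; and C3 closes the ring to N4. Two bonds break in both reactions, N4-C8 and C8-C9, and none forms as drawn. The ring opens and C8 leaves with O2. N4-C3 rises to a double bond, C9-C7 rises to a double bond, C8-O2 rises to a triple bond, and C7-C3 drops to a single bond. The changed group sits on C3. C3 keeps its three neighbours and stands next to N4, which loses its bond to C8. The products are carbon monoxide, made up of C8 and O2, and an open-chain imidoylketene: C9 and its oxygen make up the ketene end, attached to C7, and N4 with its methyl group is the imine nitrogen on C3.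

Gaps of 1.0 kcal/mol or less are left uncalled; the zero of both barriers is the reactant at its lowest located minimum; both media are asked on one set of geometries, optimised in the gas phase; electronic energy and the level B3LYP-D3(BJ)/def2-SVP hold for every barrier here.

In the gas phase one finds a barrier of 48.2 kcal/mol for the pentafluorophenyl member and of 49.9 kcal/mol for the 4-pyridyl member; the pentafluorophenyl member's is the lower by 1.7 kcal/mol.

The barriers in a conductor-like polarizable continuum model of toluene are 50.9 kcal/mol for the pentafluorophenyl member and 52.6 kcal/mol for the 4-pyridyl member; the gap is 1.7 kcal/mol, and the lower barrier is the pentafluorophenyl member's.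

Between the gas phase and the conductor-like model of toluene the two barriers move by +2.7 kcal/mol (the pentafluorophenyl member) and +2.7 kcal/mol (the 4-pyridyl member): taken as the 4-pyridyl member's barrier less the pentafluorophenyl member's, the gap is +1.7 kcal/mol before the change and after, no move to the tenth.

Across 202 counted pairs of 139 reactions in this class, a single barrier moves by a median of 2.7 kcal/mol, the gap of a pair by a median of 0.4 kcal/mol, signs left aside; eight of ten gaps keep within 0.9 kcal/mol; where the gap is called in the gas phase, in 139 pairs, the order holds in the conductor-like model of toluene in 134, turns in none and is too close to call in 5; this pair is among those counted.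

For a further pair of this class, what the gap is in the gas phase serves as the estimate in the conductor-like model of toluene, and 0.9 kcal/mol is what eight of ten keep within; against a gap's 0.4 kcal/mol, a barrier's own median move is 2.7 kcal/mol: twice as much or more; the 0.9 kcal/mol comes from the spread of the gaps' moves and holds nothing of the error of the continuum model.

Worked on this pair: a move of 0.0 kcal/mol, within the 0.9 kcal/mol that eight of ten keep; and the order stands: the lower barrier is the pentafluorophenyl member's in the gas phase and in the conductor-like model of toluene.

How often such an estimate holds was counted on some computed cases of the class; for further cases it may hold less often.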